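Which bonds have to be made and broken in `O=[C:3]=[NH:2].C=[CH:8][CH:9]([OH:7])[NH:6]C>>C=[CH:8][C:3](=O)[NH2:2].C[NH:6][CH:9]=[O:7]`? Two form, C3-C8 and N2-H7, and two break, C9-C8 and O7-H7. You are looking at one step. By its class are meant the steps of two public data sets, computed anew, that share its pattern of bonds formed, broken and changed in order between the same elements.

What are the two molecules you start from? One is isocyanic acid, a chain of three heavy atoms: an oxygen doubly bonded to C3, and C3 doubly bonded to N2, which carries one hydrogen. C3 bears nothing beyond those two atoms. The other molecule has a vinyl group, whose inner carbon C8 carries one hydrogen and is joined to C9. And what sits on C9? Beyond C8, it bears three things: a hydroxyl group, made of O7 and its hydrogen H7; the nitrogen N6, which carries one hydrogen and a methyl group; and one hydrogen of its own.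

Now take the atoms that change partners. H7 is lost from O7 and bound to N2. C8 is lost from C9 and bound to C3, and the vinyl group goes with it. As drawn, C9-O7 rises to a double bond and C3-N2 drops to a single bond. At the saddle point, six of the seven named atoms form a ring: C3, N2, H7, O7, C9 and C8. The seventh, N6, stands outside that ring, and its bond to C9 is among the bonds that change.

What do you have at the end? Two separate molecules. C3 now bears the vinyl group, its oxygen and an amino group built from N2 and the former H7, which makes acrylamide. C9 now bears a carbonyl oxygen, O7, beside N6 and its hydrogen, which makes a formamide with a methyl group on N6.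

Counted from the separated molecules: electronic energies, gas phase, geometries from B3LYP-D3(BJ)/def2-SVP throughout.

The barrier of this step: 41.0 kcal/mol at B3LYP/def2-SVP; 34.3 kcal/mol at B3LYP-D3(BJ)/def2-SVP; the move, -6.7 kcal/mol.

The 130 steps of its class computed alike show -6.7 kcal/mol in the median for that change, eight of ten between -8.1 kcal/mol and -5.5 kcal/mol: this step lies inside that span.

In eight of ten or more of these steps the class's median, added to the barrier at B3LYP/def2-SVP, gave the barrier at B3LYP-D3(BJ)/def2-SVP to within 1.4 kcal/mol: on a next step of the class computed alike allow for that much.

For this step too the sum came within the allowance: 34.3 kcal/mol, 0.0 kcal/mol from its barrier at B3LYP-D3(BJ)/def2-SVP; taken as it is, the barrier at B3LYP/def2-SVP misses that at B3LYP-D3(BJ)/def2-SVP by 6.7 kcal/mol; this step is itself among the 130 steps counted.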